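The forecaster had the structures, the bonds that change, the level and the medium of the calculation before it, and it had no energy, no length and no bond order. The step is `FC(F)(F)c1ccc([C@H:4]([CH3:6])[O:3][CH:2]=[O:7])cc1>>FC(F)(F)c1ccc([CH:4]=[CH2:6])cc1.[O:3]=[CH:2][OH:7]`. The step drawn here, read from left to right, is an ester pyrolysis (syn elimination of an acid from a carboxylic or carbonic ester). On the left, O3 joins the carbon C2 of the ester group to the benzylic carbon C4. C4 also carries the methyl carbon C6 and an aromatic ring, with a trifluoromethyl group at the ring position opposite C4. C2 keeps its one hydrogen, and H6 is one of the three hydrogens on C6. On the right stand an alkene and formic acid. As drawn, H6-O7 forms, H6-C6 breaks and C4-O3 breaks. C6-C4 rises to a double bond, O3-C2 rises to a double bond, and C2-O7 drops to a single bond.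

The forecaster pictured a ring of six atoms. It reasoned that O7 would take H6 from C6 while O3 left C4. The forecaster expected C4-O3 to stretch in advance of the hydrogen transfer. The aromatic ring should then stabilise the positive character developing at C4. The trifluoromethyl group was thought to take back a little of that help. The small hydrogen on C2 was expected to add no penalty to the ring. O7 was thought to be a reasonably good base for the transfer. Organising the ring was expected to cost some free energy. The forecaster inferred a single value for the barrier from these items. For the geometry, C4-O3 should be strongly stretched at the transition state. H6 should stand about midway between C6 and O7. The forecaster concluded that a stretched heavy-atom bond and a hydrogen in mid-transfer would make the transition state central.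

How high is the climb to that ring? What follows is free energy (harmonic, 1 M) at ωB97M-V/def2-TZVP on geometries from B3LYP-D3(BJ)/def2-SVP in the gas phase wherever nothing else is named, with each barrier counted from the reactant at its lowest located minimum. For the step as a whole the calculation has a reaction energy in free energy (harmonic, 1 M) between the separate, relaxed molecules of the two sides at ωB97M-V/def2-TZVP//B3LYP-D3(BJ)/def2-SVP in the gas phase that comes to 6.2 kcal/mol. The climb itself is a barrier in free energy (harmonic, 1 M) above the reactant at its lowest located minimum at ωB97M-V/def2-TZVP//B3LYP-D3(BJ)/def2-SVP in the gas phase that comes to 45.6 kcal/mol. The blind forecast of 42.0 kcal/mol for the barrier in free energy (harmonic, 1 M) above the reactant at its lowest located minimum at ωB97M-V/def2-TZVP//B3LYP-D3(BJ)/def2-SVP in the gas phase lies 3.6 kcal/mol under the calculated value.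

Which distances does the saddle point have? C6 holds H6 with H6-C6 at 1.10 Å at the reactant end of the path, and the optimised saddle point has H6-C6 at 1.26 Å at the transition state. The forecast of 1.35 Å for H6-C6 is 0.09 Å longer than the calculated value and counts as a hit. At the other breaking bond the calculation places C4-O3 at 1.46 Å at the reactant end of the path beside C4-O3 at 2.16 Å at the transition state. Concerning the bond to the departing oxygen, the forecast of 2.05 Å for C4-O3 is 0.11 Å shorter than the calculated value and counts as a hit. For the new bond the path runs through H6-O7 at 1.39 Å and ends with H6-O7 at 0.98 Å at the product end of the path. The optimised saddle point also carries an angle H6-C6-C4-O3 of 10° at the transition state.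

How far has each bond come at that point? Here by bond order is meant the Wiberg bond order in the IAO basis, by charge the IAO charge, at B3LYP-D3(BJ)/def2-SVP. The bond order of H6-C6 at the transition state, 0.54, is larger than that of C4-O3, 0.27. The new bond stands with an H6-O7 bond order of 0.30 at the transition state. Further round the ring the calculation has a C6-C4 bond order of 1.31, an O3-C2 bond order of 1.49 and a C2-O7 bond order of 1.46. For the departing oxygen the charges are O3 with a charge of -0.34 e at the reactant end of the path and O3 with a charge of -0.50 e at the transition state. The migrating atom appears as H6 with a charge of 0.15 e at the reactant end of the path and H6 with a charge of 0.27 e at the transition state. In terms of progress, H6-O7 has covered 38% of the way to its product bond order, while H6-C6 has covered 45% of the way to its product bond order. C4-O3 has covered 70% of the way to its product bond order. At the transition state, H6-C6 is less advanced than C4-O3, and C4-O3 is further along than H6-O7 at the transition state. On average the three forming and breaking bonds stand at 51% of their change in bond order at the transition state, with a synchronicity of 0.81 at the transition state. Along the path the bonds change in one stage. On the look of the saddle point, the blind forecast that the transition state would be central holds: the transition state is central.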